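The forecaster's first thought, looking at `[H]/N=[C:3](/N)[C:5](=C)[C:6](=O)[NH2:9]`, is that a ring of four atoms would have to carry the whole event. Let us put that on the board. C3 is the amidine carbon, C5 is the carbon that bears the methylene group, C6 is the carbonyl carbon, and N9 is the amide nitrogen. C3 is bonded to C5, C5 to C6, C6 to N9. To reach `C=[C:5]=[C:6]=O` and `N=[C:3](N)[NH2:9]`, the nitrogen has to change partners. C3-N9 forms. C3-C5 breaks. C6-N9 breaks. So the molecule falls into two fragments, one keeping the three-carbon chain with its oxygen, the other collecting three nitrogens around C3.

The forecaster reasoned that an exchange confined to four centres would give poor orbital overlap. It thought that the lone pair on nitrogen would have to reach the amidine carbon while that carbon still held its old carbon neighbour. To the forecaster, this alone should push the barrier very high. It also judged the cumulated fragment to be an uncomfortable product, and it expected the step to be strongly uphill for that reason. From an uphill step the forecaster inferred that the transition state would lie close to the product side. It therefore expected the new bond to nitrogen to be already fairly short, and it expected the old bond from the carbonyl carbon to nitrogen to be well stretched.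

Now we turn to what the calculation gives, geometry before energy. The starting minimum has C3-C5 measuring 1.50 Å at the reactant end of the path and C6-N9 measuring 1.36 Å. The saddle point, located with a single imaginary frequency of 475i cm-1, has C3-N9 at 1.61 Å and C3-C5 at 2.01 Å and C6-N9 at 1.58 Å at the transition state. For the new bond we also want its final value, and the calculation gives C3-N9 measuring 1.38 Å at the product end of the path.

What moves in that imaginary mode? The calculation says that of the stretching of the three forming and breaking bonds in the imaginary mode, C3-C5 makes up 69%. For the nitrogen's new contact, of the stretching of the three forming and breaking bonds in the imaginary mode, C3-N9 makes up 23%, and for its old one, of the stretching of the three forming and breaking bonds in the imaginary mode, C6-N9 makes up 8%.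

Lengths are one measure of how far each bond has gone, and bond orders are another. A word on definitions: the bond orders are of Wiberg's kind, in the IAO basis and the charges are IAO charges, at B3LYP-D3(BJ)/def2-SVP. By this measure C3-N9 stands at 63% of its change in bond order at the transition state, and C3-C5 stands at 57% of its change in bond order. For the amide bond, C6-N9 stands at 39% of its change in bond order. On the two bonds to nitrogen, at the transition state, C6-N9 is less advanced than C3-N9. On the two bonds that break, the bond order of C3-C5 at the transition state, 0.42, is smaller than that of C6-N9, 0.76. Over the whole set, on average the three forming and breaking bonds stand at 53% of their change in bond order at the transition state. The calculation also gives a synchronicity of 0.86 at the transition state, and along the path the bonds change in one stage. The link inside the departing chain shows a bond order of 1.23 for C6-C5 at the transition state.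

The charges tell us where the electrons sit in the ring. The calculation gives C5 with a charge of -0.09 e at the reactant end of the path and N9 with a charge of -0.48 e. At the saddle point we find C5 with a charge of -0.24 e at the transition state and N9 with a charge of -0.33 e.

Only now do we need energies, and here is the convention: the level is ωB97M-V/def2-TZVP//B3LYP-D3(BJ)/def2-SVP in the gas phase and the energies are given in electronic energy, unless something else is named; a barrier is counted from the minimum at the reactant end of the path. For the height of the saddle point, the same saddle point gives a barrier in electronic energy above the minimum at the reactant end of the path in the gas phase of 89.3 kcal/mol at B3LYP-D3(BJ)/def2-SVP, 91.5 kcal/mol at M06-2X/def2-TZVP and 91.3 kcal/mol at ωB97M-V/def2-TZVP. For the fragmentation as a whole the calculation gives a reaction energy of 52.1 kcal/mol in electronic energy between the minima at the two ends of the path at ωB97M-V/def2-TZVP//B3LYP-D3(BJ)/def2-SVP in the gas phase.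

That leaves the four items on the left of the board, which we take one at a time. On the new bond to nitrogen: the blind forecast of 1.60 Å for C3-N9 at the transition state came out 0.01 Å too short, which counts as a hit. On the old bond to nitrogen: the forecast of 1.85 Å for C6-N9 came out 0.27 Å too long. On where the saddle point lies along the path: the blind forecast that the transition state would be late does not hold: the saddle point is central. On the height: the blind forecast of 68.0 kcal/mol for the barrier in electronic energy above the minimum at the reactant end of the path at ωB97M-V/def2-TZVP//B3LYP-D3(BJ)/def2-SVP in the gas phase came out 23.3 kcal/mol too low.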